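What can be read off the drawing comes before any number. In `C[N:6]([Cl:8])[B-:9]1([c:2]2cccc(C#N)c2)OCCO1` the boron B9 is drawn with a minus sign and carries an aryl group through C2, and it is also bonded to the nitrogen N6. That nitrogen holds a methyl group and the chlorine Cl8. The ring with the two oxygens holds five atoms. The whole step as drawn is `C[N:6]([Cl:8])[B-:9]1([c:2]2cccc(C#N)c2)OCCO1>>C[N:6]([B:9]1OCCO1)[c:2]1cccc(C#N)c1.[Cl-:8]`. Three bonds change: C2-N6 forms, C2-B9 breaks and N6-Cl8 breaks, and chloride leaves. The aryl carbon has moved from boron to nitrogen.

The second member is `C[N:6]([Cl:8])[B-:9]1([c:2]2ccccc2)OCCO1`, with a plain phenyl group in that place. The one change is a cyano group on the ring, meta to C2. It sits on no atom that gains or loses a bond, and on no atom next to one.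

What should a group at that distance do? The forecaster pictured C2 as a nucleophile in this step. It reasoned that the ring would have to donate density into the forming carbon-nitrogen bond. The forecaster expected the cyano group to pull density out of the ring. It concluded that the electrons of the carbon-boron bond would be less available and that the substituted ring would migrate more slowly. It thought that the meta position and the anionic boron would temper the effect. The forecaster expected the phenyl member to have the lower barrier, and it also guessed the size of the gap.

What follows is electronic energy at ωB97M-V/def2-TZVP on geometries from B3LYP-D3(BJ)/ma-def2-SVP (with p functions on hydrogen) in a conductor-like polarizable continuum model of tetrahydrofuran, with each barrier counted from the minimum at the reactant end of the path, wherever nothing else is named; the geometries were optimised in that medium too. On the direction, the blind forecast that the phenyl member would have the lower barrier holds: the barrier in electronic energy above the minimum at the reactant end of the path at ωB97M-V/def2-TZVP//B3LYP-D3(BJ)/ma-def2-SVP (with p functions on hydrogen) in a conductor-like polarizable continuum model of tetrahydrofuran for the phenyl member, 20.7 kcal/mol, is lower than that for the 3-cyanophenyl member, 22.9 kcal/mol. The blind forecast of 2.0 kcal/mol for the gap by which the phenyl member would lie below the other, both barriers taken in electronic energy above the minimum at the reactant end of the path at ωB97M-V/def2-TZVP//B3LYP-D3(BJ)/ma-def2-SVP (with p functions on hydrogen) in a conductor-like polarizable continuum model of tetrahydrofuran, came out 0.2 kcal/mol too small, which counts as a hit.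

What, then, has the single cyano group done to the barrier? The barrier in electronic energy above the minimum at the reactant end of the path at ωB97M-V/def2-TZVP//B3LYP-D3(BJ)/ma-def2-SVP (with p functions on hydrogen) in a conductor-like polarizable continuum model of tetrahydrofuran of the 3-cyanophenyl member lies 2.2 kcal/mol above that of the phenyl member.

Next to be known is where each bond stands at the transition state of each member. The bond orders are of Wiberg's kind, in the IAO basis and the charges are IAO charges, at B3LYP-D3(BJ)/ma-def2-SVP (with p functions on hydrogen). How far along the path does that point lie? The transition state is early in both members.

The cyano group hangs on the ring that holds C2. The bonds to question next are C2-N6 and C2-B9, each set against N6-Cl8, the bond to the chlorine. Take the 3-cyanophenyl member: at the transition state of the 3-cyanophenyl member, C2-N6 is less advanced than N6-Cl8, and at the transition state of the 3-cyanophenyl member, C2-B9 is less advanced than N6-Cl8. Now the phenyl member: N6-Cl8 is further along than C2-N6 at the transition state of the phenyl member, and at the transition state of the phenyl member, N6-Cl8 is further along than C2-B9.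

A sceptic still wants the sizes: how much of each bond's change has been made, and what charge sits on C2, B9, N6 and Cl8? The two members are about the same in the share of its change in bond order that C2-N6 has made, the share of its change in bond order that C2-B9 has made, the share of its change in bond order that N6-Cl8 has made, the charge on C2, the charge on B9, the charge on N6 and the charge on Cl8, all at the transition state.

Where does the step end, once chloride has gone and the aryl group sits on nitrogen? The reaction energy in electronic energy between the minima at the two ends of the path at ωB97M-V/def2-TZVP//B3LYP-D3(BJ)/ma-def2-SVP (with p functions on hydrogen) in a conductor-like polarizable continuum model of tetrahydrofuran for the phenyl member, -66.0 kcal/mol, is lower than that for the 3-cyanophenyl member, -63.9 kcal/mol.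

One doubt remains: does the gap hang on the method? Here the calculation comes to a 12.9 kcal/mol barrier in electronic energy above the minimum at the reactant end of the path at B3LYP-D3(BJ)/ma-def2-SVP (with p functions on hydrogen) in a conductor-like polarizable continuum model of tetrahydrofuran for the 3-cyanophenyl member. Beside it stands a 10.6 kcal/mol barrier in electronic energy above the minimum at the reactant end of the path at B3LYP-D3(BJ)/ma-def2-SVP (with p functions on hydrogen) in a conductor-like polarizable continuum model of tetrahydrofuran for the phenyl member.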